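Let us read the groups off the drawing: `CC(=O)N/[CH:4]=[CH:1]/[CH:3]=[CH:8]/CCC[CH:5]=[CH2:6]>>CC(=O)N[C@@H:4]1[CH2:6][C@H:5]2CCC[C@@H:8]2[CH:3]=[CH:1]1`. C4 carries the acetamido group through its nitrogen, C8 carries the three-carbon chain that runs to C5, and C6 is a bare methylene end. C1 and C3 carry only hydrogen. The step drawn here, read from left to right, is an intramolecular Diels-Alder reaction. We see two bonds form, C8-C5 and C4-C6. C3-C1 rises to a double bond, while C8-C3, C1-C4 and C5-C6 each drop to a single bond. The product has a six-membered ring fused to a five-membered ring. We follow the saddle point with the trans ring fusion.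

The forecaster reasoned that the amide nitrogen would enrich the diene while the plain alkene would offer no acceptor, so polar help should be weak. It reasoned that the diene would have to leave its s-trans resting form for the s-cis form at some cost. It expected the three-atom tether to fold into the five-membered ring at a further cost. On the whole step, the forecaster argued that trading two pi bonds for two sigma bonds would pay strongly. It expected the lost conjugation of the amide nitrogen and the trans-fused bicycle to take some of that back.

We fix one convention: unless something else is named, barriers are counted from the reactant at its lowest located minimum and given in electronic energy, in the gas phase, at ωB97M-V/def2-TZVP//B3LYP-D3(BJ)/def2-SVP. The calculation gives a 27.3 kcal/mol barrier above the reactant at its lowest located minimum, in electronic energy at ωB97M-V/def2-TZVP//B3LYP-D3(BJ)/def2-SVP in the gas phase. On the height of the climb, the blind forecast of 26.0 kcal/mol for the barrier in electronic energy above the reactant at its lowest located minimum at ωB97M-V/def2-TZVP//B3LYP-D3(BJ)/def2-SVP in the gas phase was 1.3 kcal/mol too low, which counts as a hit.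

Now we walk through the kinds of energy on the board. With vibrations switched on, we write a 28.4 kcal/mol barrier above the reactant at its lowest located minimum, in electronic energy with zero-point energy at ωB97M-V/def2-TZVP//B3LYP-D3(BJ)/def2-SVP in the gas phase. Next comes a 26.9 kcal/mol barrier above the reactant at its lowest located minimum, in enthalpy at ωB97M-V/def2-TZVP//B3LYP-D3(BJ)/def2-SVP in the gas phase. The free energy brings a 32.4 kcal/mol barrier above the reactant at its lowest located minimum, in free energy (harmonic, 1 atm) at ωB97M-V/def2-TZVP//B3LYP-D3(BJ)/def2-SVP in the gas phase. Its other standard state brings a 32.4 kcal/mol barrier above the reactant at its lowest located minimum, in free energy (harmonic, 1 M) at ωB97M-V/def2-TZVP//B3LYP-D3(BJ)/def2-SVP in the gas phase.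

In the treatment of low modes after Grimme, each vibration's entropy lies between that of a harmonic oscillator and that of a free rotor, the softer the vibration the closer to the rotor, while zero-point energy and enthalpy stay harmonic. That treatment gives a 30.9 kcal/mol barrier above the reactant at its lowest located minimum, in free energy (low modes after Grimme, 1 atm) at ωB97M-V/def2-TZVP//B3LYP-D3(BJ)/def2-SVP in the gas phase. Its companion on the board is a 30.9 kcal/mol barrier above the reactant at its lowest located minimum, in free energy (low modes after Grimme, 1 M) at ωB97M-V/def2-TZVP//B3LYP-D3(BJ)/def2-SVP in the gas phase.

We keep the geometries and turn to the levels. One set of structures, the saddle point and the minima on both sides as optimised at B3LYP-D3(BJ)/def2-SVP, gives a barrier in electronic energy above the reactant at its lowest located minimum in the gas phase of 23.2 kcal/mol at B3LYP-D3(BJ)/def2-SVP, 25.9 kcal/mol at M06-2X/6-311+G(d,p), 20.6 kcal/mol at PBE0-D3(BJ)/def2-SVP, 26.2 kcal/mol at ωB97X-D/def2-SVP and 27.3 kcal/mol at ωB97M-V/def2-TZVP. Set against the level that made the geometries, from B3LYP-D3(BJ)/def2-SVP to M06-2X/6-311+G(d,p)//B3LYP-D3(BJ)/def2-SVP the barrier, counted from the reactant at its lowest located minimum, rises by 2.7 kcal/mol; both barriers are in electronic energy in the gas phase. Continuing along the board, from B3LYP-D3(BJ)/def2-SVP to ωB97X-D/def2-SVP//B3LYP-D3(BJ)/def2-SVP the barrier, counted from the reactant at its lowest located minimum, rises by 3.0 kcal/mol; both barriers are in electronic energy in the gas phase. Last on the board, from B3LYP-D3(BJ)/def2-SVP to PBE0-D3(BJ)/def2-SVP//B3LYP-D3(BJ)/def2-SVP the barrier, counted from the reactant at its lowest located minimum, falls by 2.6 kcal/mol; both barriers are in electronic energy in the gas phase.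

Now to where the step leads. The step shows a reaction energy of -35.7 kcal/mol between the minima at the two ends of the path, in electronic energy at ωB97M-V/def2-TZVP//B3LYP-D3(BJ)/def2-SVP in the gas phase. We also note a reaction energy of -32.6 kcal/mol between the reactant and the product, each at its lowest located minimum, in electronic energy at ωB97M-V/def2-TZVP//B3LYP-D3(BJ)/def2-SVP in the gas phase. We add a reaction energy of -29.3 kcal/mol between the minima at the two ends of the path, in electronic energy at B3LYP-D3(BJ)/def2-SVP in the gas phase. The blind forecast of -36.0 kcal/mol for the reaction energy in electronic energy between the reactant and the product, each at its lowest located minimum at ωB97M-V/def2-TZVP//B3LYP-D3(BJ)/def2-SVP in the gas phase was 3.4 kcal/mol too low.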